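For the step `CC[C@@:2]1(c2ccncc2)[CH2:7][C:3](=O)[O:6]1>>CC[C:2](c1ccncc1)=[CH2:7].O=[C:3]=[O:6]`, which bonds are gone, which are new, and what does the calculation give for its two sides?

C2 of the reactant carries an ethyl group and a pyridine ring, joined through the ring carbon para to the nitrogen, and it is bonded to C7, a methylene carbon. C3, the other neighbour of C7, is a carbonyl carbon, and its single bond to O6 links it to an oxygen that is also bonded to C2. The reactant holds one four-membered ring. The step drawn here, read from left to right, is a loss of carbon dioxide from a beta-lactone ([2+2] cycloreversion to an alkene).

The product side holds two separate molecules. One is the alkene `CC[C:2](c1ccncc1)=[CH2:7]`, in which C2 bears the ethyl group and the pyridine ring and C7 is the methylene end. The other is carbon dioxide, `O=[C:3]=[O:6]`, with C3 standing between O6 and the oxygen of the former carbonyl group. Two bonds break: C7-C3 and C2-O6. No pair of atoms that is unbonded in the reactant is bonded on the product side. C7-C2 rises to a double bond. O6-C3 rises to a double bond. C2 is the one stereocentre drawn in the reactant, and the alkene has none. Every species is drawn neutral.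

All energies are electronic energies in the gas phase; both levels are run on one set of geometries, from B3LYP-D3(BJ)/def2-SVP; by reaction energy is meant the difference between the separate, relaxed molecules of the two sides. From B3LYP-D3(BJ)/def2-SVP to ωB97M-V/def2-TZVP this step's reaction energy goes from -7.8 kcal/mol to -6.5 kcal/mol, a shift of +1.3 kcal/mol. Within the class, over 172 counted steps, the shift has a median of +1.2 kcal/mol, eight of ten from +0.3 kcal/mol to +1.7 kcal/mol; this step, one of those counted, lies inside that span. Given a further step of the class, its reaction energy at B3LYP-D3(BJ)/def2-SVP plus 1.2 kcal/mol stands for the one at ωB97M-V/def2-TZVP, allowing 0.9 kcal/mol, as far as that span reaches from the median; such a margin covers the move from one level to the other and says nothing of the error left at the second. Applied to this step, the rule turns -7.8 kcal/mol into -6.6 kcal/mol (plus 1.2 kcal/mol), against -6.5 kcal/mol at ωB97M-V/def2-TZVP; 0.1 kcal/mol apart, inside the margin.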